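`[F:5][C:8][F:7].CC(C)(c1cccc([N+](=O)[O-])c1)[C:3]#[CH:1]`

I start with C8. It carries F5 and F7 and nothing else, and it has no hydrogen. Now the other partner. C1 is the end of a triple bond and holds one hydrogen. C3 is the inner end of that triple bond. C3 is attached to a quaternary carbon with two methyl groups and a benzene ring, and that ring has a nitro group in the meta position. I write the step out in full: `[F:5][C:8][F:7].CC(C)(c1cccc([N+](=O)[O-])c1)[C:3]#[CH:1]>>CC(C)(c1cccc([N+](=O)[O-])c1)[C:3]1=[CH:1][C@@:8]1([F:5])[F:7]`. The step drawn here, read from left to right, is an addition of a singlet carbene to an alkyne (a cyclopropene forms).

I read off the bonds. Two bonds must form, C8-C1 and C8-C3. C8, C1 and C3 end up in a three-membered ring, and C1-C3 is the double bond of that ring. The quaternary carbon and its groups stay on C3 as drawn.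

The saddle point and the minima on both sides were optimised at B3LYP-D3(BJ)/def2-SVP. I keep those geometries. Every other level here is a single point on them. My questions are plain. How high is the barrier at each level? How much energy separates the two sides? How far does each number shift from one level to the next?

Unless something else is named, an energy here is an electronic energy at B3LYP-D3(BJ)/def2-SVP in the gas phase, and a barrier is counted from the separated molecules. I begin with the level of the geometry, where the calculation finds a barrier in electronic energy above the separated molecules at B3LYP-D3(BJ)/def2-SVP in the gas phase that comes to 3.8 kcal/mol. Next I change the basis set alone. This same saddle point then has a barrier in electronic energy above the separated molecules at B3LYP-D3(BJ)/6-31G(d)//B3LYP-D3(BJ)/def2-SVP in the gas phase that comes to 2.7 kcal/mol. Now I take the level that differs in both parts of its name. Here I write down a barrier in electronic energy above the separated molecules at PBE0-D3(BJ)/def2-TZVP//B3LYP-D3(BJ)/def2-SVP in the gas phase that comes to 4.9 kcal/mol.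

I turn to the two ends of the step. For the level of the geometry I note a -58.6 kcal/mol reaction energy in electronic energy between the separate, relaxed molecules of the two sides at B3LYP-D3(BJ)/def2-SVP in the gas phase. The basis set change gives a -56.7 kcal/mol reaction energy in electronic energy between the separate, relaxed molecules of the two sides at B3LYP-D3(BJ)/6-31G(d)//B3LYP-D3(BJ)/def2-SVP in the gas phase. The remaining level gives a -60.5 kcal/mol reaction energy in electronic energy between the separate, relaxed molecules of the two sides at PBE0-D3(BJ)/def2-TZVP//B3LYP-D3(BJ)/def2-SVP in the gas phase.

Now I set the barriers against the level of the geometry, in the same order. For the basis set change, going from B3LYP-D3(BJ)/def2-SVP to B3LYP-D3(BJ)/6-31G(d)//B3LYP-D3(BJ)/def2-SVP, in electronic energy in the gas phase, lowers the barrier, counted from the separated molecules, by 1.1 kcal/mol. I commit to the remaining comparison: going from B3LYP-D3(BJ)/def2-SVP to PBE0-D3(BJ)/def2-TZVP//B3LYP-D3(BJ)/def2-SVP, in electronic energy in the gas phase, raises the barrier, counted from the separated molecules, by 1.1 kcal/mol. Outside that comparison, ωB97M-V/def2-TZVP, which benchmarks usually find more accurate, gives this step a barrier of 10.9 kcal/mol and a reaction energy of -51.0 kcal/mol on the same geometries.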